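Two ketenes differ in one group: in `O=[C:5]=[CH:9]Br` a bromine atom sits on C9, and in `O=[C:5]=[CH:9]C(F)(F)F` a trifluoromethyl group sits on that same carbon. C9 is the terminal carbon of this ketene and is joined to C5, its carbonyl carbon. The partner in both reactions is `C[C:8](F)=[C:1]=O`, with a methyl group and a fluorine atom on C8, next to its carbonyl carbon C1. Two new bonds form, C9-C1 and C5-C8, while C9-C5 and C8-C1 each drop to a single bond. The changed group therefore stands directly on an atom that gains a bond. The product is a four-membered ring with two carbonyl groups, drawn as `C[C@]1(F)C(=O)[C@@H](Br)C1=O` for the bromo member and `C[C@]1(F)C(=O)[C@@H](C(F)(F)F)C1=O` for the trifluoromethyl member.

From these structures the forecaster reasoned that C9 would attack C1 as the nucleophile. Bromine was expected to withdraw by induction yet donate through its lone pairs. The trifluoromethyl group should only withdraw, draining electron density from C9. Its greater breadth should also hamper the approach of the methyl and fluoro groups on C8. The forecaster concluded that both effects would point toward a higher barrier for the trifluoromethyl member. A more electrophilic carbonyl at C5 might partly aid the second bond, so the forecaster expected that aid to offset part of the gap.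

Barriers are counted from the separated molecules; unless something else is named they are given in electronic energy, in the gas phase, at ωB97M-V/def2-TZVP//B3LYP-D3(BJ)/def2-SVP. The blind forecast that the bromo member would have the lower barrier holds: the barrier in electronic energy above the separated molecules at ωB97M-V/def2-TZVP//B3LYP-D3(BJ)/def2-SVP in the gas phase for the trifluoromethyl member, 15.7 kcal/mol, is higher than that for the bromo member, 9.3 kcal/mol. On the size of the separation, the blind forecast of 2.5 kcal/mol for the gap by which the bromo member would lie below the other, both barriers taken in electronic energy above the separated molecules at ωB97M-V/def2-TZVP//B3LYP-D3(BJ)/def2-SVP in the gas phase, came out 3.9 kcal/mol too small. With the group on C9 exchanged, the barrier in electronic energy above the separated molecules at ωB97M-V/def2-TZVP//B3LYP-D3(BJ)/def2-SVP in the gas phase of the trifluoromethyl member lies 6.4 kcal/mol above that of the bromo member.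

By bond order is meant the Wiberg bond order in the IAO basis, by charge the IAO charge, at B3LYP-D3(BJ)/def2-SVP. Inspection of the two transition states begins at the carbon that carries the changed group. C9-C1 at the transition state of the trifluoromethyl member, 1.65 Å, is shorter than that bond at the transition state of the bromo member, 1.91 Å. At the other new bond, C5-C8 at the transition state of the trifluoromethyl member, 2.57 Å, is shorter than that bond at the transition state of the bromo member, 2.90 Å. Within each structure, at the transition state of the bromo member, C9-C1 is further along than C5-C8, and at the transition state of the trifluoromethyl member, C9-C1 is further along than C5-C8. Along the path, the transition state of the bromo member is early, while the transition state of the trifluoromethyl member is central. Among the charges, the charge on C9 at the transition state of the trifluoromethyl member, -0.27 e, is more positive than that at the transition state of the bromo member, -0.33 e. At the carbon bearing methyl and fluorine, the charge on C8 at the transition state of the trifluoromethyl member, 0.13 e, is more positive than that at the transition state of the bromo member, 0.10 e. The two members are about the same in the charge on C5 and the charge on C1, all at the transition state. At the end of the step, the reaction energy in electronic energy between the separate, relaxed molecules of the two sides at ωB97M-V/def2-TZVP//B3LYP-D3(BJ)/def2-SVP in the gas phase for the trifluoromethyl member, -33.8 kcal/mol, is higher than that for the bromo member, -38.9 kcal/mol. For the method that supplied the geometries, the barrier in electronic energy above the separated molecules at B3LYP-D3(BJ)/def2-SVP in the gas phase for the bromo member, 4.2 kcal/mol, is lower than that for the trifluoromethyl member, 9.0 kcal/mol.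

Does the barrier go along with the C5-C8 distance at the transition state in this pair?

In this pair the lower barrier in electronic energy above the separated molecules at ωB97M-V/def2-TZVP//B3LYP-D3(BJ)/def2-SVP in the gas phase goes with the longer C5-C8 distance at the transition state.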